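Start with what sits where on the two molecules. In the six-membered ring of `COC(=O)[c:7]1nc[cH:8][n:1][n:5]1`, C7 carries a methyl ester group and is bonded to N5, while C8 carries a hydrogen and is bonded to N1. N1 and N5 are bonded to each other. In the alkyne `[CH:9]#[C:2]C(C)C`, C2 carries the isopropyl group and C9 is the terminal carbon with its hydrogen.

The step as drawn is `COC(=O)[c:7]1nc[cH:8][n:1][n:5]1.CC(C)[C:2]#[CH:9]>>COC(=O)[c:7]1nc[cH:8][c:2](C(C)C)[cH:9]1.[N:1]#[N:5]`. Two bonds form, C7-C9 and C8-C2. Two bonds break, C7-N5 and N1-C8, and N1 and N5 leave as `N#N`. The new ring of `COC(=O)[c:7]1[cH:9][c:2](C(C)C)[cH:8]cn1` has C2, with its isopropyl group, between C8 and C9, and the ester group stays on C7.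

The saddle point of this step and the minima on both sides were optimised at B3LYP-D3(BJ)/def2-SVP in the gas phase. The step drawn here, read from left to right, is a Diels-Alder reaction of a triazine or pyridazine with an alkyne in which dinitrogen leaves in the same kinetic step. From the saddle point the path followed at this level leads down to the aromatic ring and dinitrogen and passes the bicyclic adduct's geometry without stopping at a minimum.

Anyone planning around a barrier has plain questions here. How high is it at the level of the geometry? What do single points at B3LYP/6-31G(d) and at ωB97X-D/def2-SVP give? How far does each sit from the first number?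

For all that follows, read every energy as electronic energy at B3LYP-D3(BJ)/def2-SVP in the gas phase unless the sentence names something else, and every barrier as measured from the separated molecules. The step faces a 17.1 kcal/mol barrier at B3LYP-D3(BJ)/def2-SVP in the gas phase, in electronic energy, above the separated molecules. The first single point comes to a 25.5 kcal/mol barrier at B3LYP/6-31G(d)//B3LYP-D3(BJ)/def2-SVP in the gas phase, in electronic energy, above the separated molecules. The second single point brings a 20.5 kcal/mol barrier at ωB97X-D/def2-SVP//B3LYP-D3(BJ)/def2-SVP in the gas phase, in electronic energy, above the separated molecules.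

Now the other end of the step, with the pyridine and dinitrogen set against the triazine and the alkyne. The calculation arrives at a -104.6 kcal/mol reaction energy at B3LYP-D3(BJ)/def2-SVP in the gas phase, in electronic energy, between the separate, relaxed molecules of the two sides. Next stands a -101.0 kcal/mol reaction energy at B3LYP/6-31G(d)//B3LYP-D3(BJ)/def2-SVP in the gas phase, in electronic energy, between the separate, relaxed molecules of the two sides. The remaining entry is a -106.8 kcal/mol reaction energy at ωB97X-D/def2-SVP//B3LYP-D3(BJ)/def2-SVP in the gas phase, in electronic energy, between the separate, relaxed molecules of the two sides.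

Back to the barrier, with the level of the geometry as the reference. Going from B3LYP-D3(BJ)/def2-SVP to B3LYP/6-31G(d)//B3LYP-D3(BJ)/def2-SVP, in electronic energy in the gas phase, raises the barrier, counted from the separated molecules, by 8.4 kcal/mol. Turning to the other single point, going from B3LYP-D3(BJ)/def2-SVP to ωB97X-D/def2-SVP//B3LYP-D3(BJ)/def2-SVP, in electronic energy in the gas phase, raises the barrier, counted from the separated molecules, by 3.4 kcal/mol.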